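At the reactant end of the path, before any bond has started to change, there are two molecules, and the change they undergo is `C[C:8]#[N+:7][CH2-:4].C[C:9]#[C:5]c1ccccc1Cl>>C[C:8]1=[N:7][CH2:4][C:9](C)=[C:5]1c1ccccc1Cl`. As drawn, from left to right, this step is a 1,3-dipolar cycloaddition of a nitrile ylide to an alkyne.

What is the ylide at this end of the path? Its reacting atoms are a chain of three, C8, N7 and C4. C8 is triple-bonded to N7, and N7 carries the formal positive charge. N7 is single-bonded to C4, a methylene carbon with the formal negative charge. A methyl group stands on C8, while C4 bears two hydrogens and no other group.

And the alkyne? Its triple bond joins C9 and C5. A methyl group stands on C9. C5 bears a phenyl ring, with a chlorine on the ring carbon next to the point of attachment. The two ends of the alkyne carry different groups, and so do the two ends of the ylide.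

Which bonds form, and between which atoms? Two bonds form: C8-C5 and C4-C9. The methyl-bearing carbon of the ylide joins the alkyne carbon that bears the chlorophenyl group, and the methylene carbon of the ylide joins the alkyne carbon that bears the methyl group. No bond breaks as drawn, and no atom leaves.

What becomes of the bonds already there? C5-C9 drops to a double bond. The carbon-nitrogen triple bond of the ylide is drawn as a double bond in the product. C4-N7 is drawn as a single bond on both sides of the arrow. The formal charges on N7 and C4 appear on the left side alone, and the product is drawn neutral.

What does the product look like? It is one molecule with a five-membered ring of one nitrogen and four carbons. Going round it, N7 is double-bonded to C8, C8 is single-bonded to C5, C5 is double-bonded to C9, C9 is single-bonded to C4, and C4 closes the circuit at N7. Each group stays on its atom: a methyl group on C8, a methyl group on C9 and the chlorophenyl group on C5. C4 remains a methylene carbon, now between N7 and C9.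

How far a bond has come means the share that it has made of its change in Wiberg bond order between the path's two ends; energies are electronic, at B3LYP-D3(BJ)/def2-SVP, in the gas phase, counted from the complex of the two partners. This step's barrier is 11.2 kcal/mol and its reaction energy -83.8 kcal/mol. The saddle point in numbers: C8-C5 2.50 Å (bond order 0.16) and C4-C9 2.46 Å (bond order 0.22). 18%: so far, on the mean, the two forming bonds have come at the saddle point; over 207 steps of the class, computed alike, the median is 19%, and the middle eight tenths run from 16% to 20%: this step lies inside that span. Cut in two at their median reaction energy, -86.8 kcal/mol, these steps stand so: the more downhill half has its saddle points at a median of 18%, the other half at 19%: within a point of each other: in this class the two halves do not part; this step is of the less downhill half. Three classes, computed alike and ordered by their median reaction energies, each with that median and, behind it, the median of how far the bonds have come at its saddle points: this step's class, 207 steps: -86.8 kcal/mol, 19%; a 1,3-dipolar cycloaddition of an azide to an alkene, 507 steps: -20.3 kcal/mol, 35%; a 1,3-dipolar cycloaddition of nitrous oxide to an alkene, 79 steps: +0.9 kcal/mol, 42%. In this step's class the bonds have come within 3 points of the class's median in eight of ten or more of the steps: so much to allow for on a next step of the class. At the more reliable ωB97M-V/def2-TZVP the median reaction energy for the 1,3-dipolar cycloaddition of nitrous oxide to an alkene would be about -5 kcal/mol in place of +0.9 kcal/mol, so over half of the steps counted for it are downhill, not uphill.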